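How high is the pass between the two sides of this reaction, and what does the structure look like at the top? The step as drawn runs `C[O:4][C:8][CH2:5]c1ccc(C(F)(F)F)cc1>>C[O:4]/[CH:8]=[CH:5]/c1ccc(C(F)(F)F)cc1`.

The step drawn here, read from left to right, is a 1,2-shift of hydrogen in a singlet carbene.

Start with the bookkeeping. On the left, C8 is bonded to just two atoms: O4, which carries a methyl group, and C5. C5 carries H5, a second hydrogen and a benzene ring with a trifluoromethyl group opposite the point of attachment. On the right, the former H5 sits on C8. H5-C8 forms, H5-C5 breaks, and C5-C8 rises to a double bond. O4-C8 is drawn single on both sides.

What has to be known next is where H5 stands at the top of the pass. The yardsticks are H5-C5 measuring 1.11 Å at the reactant end of the path and H5-C8 measuring 1.09 Å at the product end of the path. The saddle point, with a single imaginary frequency of 1363i cm-1, has H5-C8 at 1.32 Å and H5-C5 at 1.33 Å at the transition state.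

Distances leave open how much bonding remains at that point, and the drawing leaves open what happens to O4-C8. The charges are IAO charges and the bond orders are of Wiberg's kind, in the IAO basis, at B3LYP-D3(BJ)/def2-SVP. The transition state has a bond order of 0.45 for H5-C8 at the transition state and a bond order of 0.45 for H5-C5. Beside these stand a bond order of 1.39 for C5-C8 and a bond order of 1.22 for O4-C8.

How far has each bond come? H5-C8 has covered 46% of the way to its product bond order, and H5-C5 has covered 51% of the way to its product bond order. On average the two forming and breaking bonds stand at 49% of their change in bond order. The path runs in one stage, and the transition state is central.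

Which carbon takes up electrons on the way there? C8 has a charge of 0.00 e on C8 at the reactant end of the path and a charge of -0.11 e on C8 at the transition state. C5 has a charge of -0.28 e on C5 at the reactant end of the path and a charge of -0.18 e on C5 at the transition state.

Now for the height of the pass, and a convention has to be fixed before any figure can mean anything: barriers are counted from the minimum at the reactant end of the path; unless something else is named they are given in free energy (low modes after Grimme, 1 M), in the gas phase, at ωB97M-V/def2-TZVP//B3LYP-D3(BJ)/def2-SVP. How much of the answer belongs to the method? In the calculation, keeping the structures of the saddle point and of the minima on both sides as B3LYP-D3(BJ)/def2-SVP gave them, the barrier in free energy (low modes after Grimme, 1 M) above the minimum at the reactant end of the path in the gas phase is 17.3 kcal/mol at B3LYP-D3(BJ)/def2-SVP, 19.8 kcal/mol at B3LYP/6-31G(d), 15.4 kcal/mol at PBE0-D3(BJ)/def2-SVP, 19.4 kcal/mol at ωB97X-D/6-311+G(d,p) and 19.2 kcal/mol at ωB97M-V/def2-TZVP.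

Where does the step end? The path closes with a reaction energy in free energy (low modes after Grimme, 1 M) between the minima at the two ends of the path at ωB97M-V/def2-TZVP//B3LYP-D3(BJ)/def2-SVP in the gas phase that comes to -47.7 kcal/mol.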